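Start with what the drawing alone can vouch for. The azide `Fc1c(F)c(F)c([N:3]=[N+:1]=[N-:5])c(F)c1F` carries a pentafluorophenyl ring on N3, N1 stands in the middle of the chain, and N5 is the terminal nitrogen with nothing on it. The alkyne `COC(=O)C[C:2]#[CH:6]` has its hydrogen on C6, while C2 carries a methylene arm that ends in the methyl ester. Each partner thus brings one substituted and one unsubstituted reacting atom, so two pairings can be drawn.

What has to be known first is which bonds each path makes. The substituted carbon at terminal nitrogen path is drawn as `Fc1c(F)c(F)c([N:3]=[N+:1]=[N-:5])c(F)c1F.COC(=O)C[C:2]#[CH:6]>>COC(=O)C[c:2]1[n:5][n:1][n:3](-c2c(F)c(F)c(F)c(F)c2F)[cH:6]1`; there N3-C6 forms and N5-C2 forms. The substituted carbon at substituted nitrogen path is drawn as `Fc1c(F)c(F)c([N:3]=[N+:1]=[N-:5])c(F)c1F.COC(=O)C[C:2]#[CH:6]>>COC(=O)C[c:2]1[n:3](-c2c(F)c(F)c(F)c(F)c2F)[n:1][n:5][cH:6]1`; there N3-C2 forms and N5-C6 forms. Only in this second product do the pentafluorophenyl ring and the ester arm stand on adjacent ring atoms.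

What could be expected from the structures alone? The forecaster reasoned that the methylene would insulate the ester from the triple bond and leave the alkyne weakly polarized. The forecaster reasoned that the pentafluorophenyl ring would lower the orbitals of the azide, so that the filled orbital of the alkyne would meet the empty one of the azide. The forecaster thought that the lobes of those orbitals would favour pairing N5 with C6, though only slightly. The forecaster expected that the ring on N3 would get in the way of the arm on C2 on that same path. The forecaster judged that the two effects would nearly cancel, and that the barriers would lie close together with at most a slight edge for the path forming N5-C6 and N3-C2.

Here the level is ωB97M-V/def2-TZVP//B3LYP-D3(BJ)/def2-SVP in the gas phase, energies are told in electronic energy and a barrier is measured from the separated molecules, save where something else is named. The blind forecast that the two barriers would come out about the same does not hold: the barrier in electronic energy above the separated molecules at ωB97M-V/def2-TZVP//B3LYP-D3(BJ)/def2-SVP in the gas phase on the substituted carbon at substituted nitrogen path, 14.6 kcal/mol, is lower than that on the substituted carbon at terminal nitrogen path, 17.4 kcal/mol. On the size of the gap, the blind forecast of 0.6 kcal/mol for the gap between the two barriers in electronic energy above the separated molecules at ωB97M-V/def2-TZVP//B3LYP-D3(BJ)/def2-SVP in the gas phase came out 2.2 kcal/mol too small.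

Those are heights alone, and a sceptic still wants to see the saddle points themselves. How far have the new bonds come at each one? Charges are IAO charges and bond orders are Wiberg bond orders in the IAO basis, at B3LYP-D3(BJ)/def2-SVP. N3-C6 has covered 22% of the way to its product bond order at the transition state of the substituted carbon at terminal nitrogen path, and N5-C2 has covered 25% of the way to its product bond order. Is one of the two new bonds running in front on this path? N5-C2 and N3-C6 are about equally far along at the transition state of the substituted carbon at terminal nitrogen path. The rival path needs its own two figures. N3-C2 has covered 20% of the way to its product bond order at the transition state of the substituted carbon at substituted nitrogen path, and N5-C6 has covered 25% of the way to its product bond order. Where along the way does that put the saddle points? The transition state is early in both paths.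

Which path does the calculation favour, and by what margin? The substituted carbon at substituted nitrogen path is favoured over the substituted carbon at terminal nitrogen path, of the paths computed. In figures, the barrier in electronic energy above the separated molecules at ωB97M-V/def2-TZVP//B3LYP-D3(BJ)/def2-SVP in the gas phase of the substituted carbon at terminal nitrogen path lies 2.8 kcal/mol above that of the substituted carbon at substituted nitrogen path.

What sets the two saddle points apart? The azide ends are the first place to look. The charge on N3 at the transition state of the substituted carbon at substituted nitrogen path, -0.20 e, is more negative than that at the transition state of the substituted carbon at terminal nitrogen path, -0.17 e. The charge on N5 at the transition state of the substituted carbon at substituted nitrogen path, -0.12 e, and that at the transition state of the substituted carbon at terminal nitrogen path, -0.13 e, are about the same. The alkyne carbons need the same check. They carry a charge of 0.01 e on C2 at the transition state of the substituted carbon at substituted nitrogen path and a charge of -0.21 e on C6. Beside them stand a charge of -0.02 e on C2 at the transition state of the substituted carbon at terminal nitrogen path and a charge of -0.16 e on C6.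

How do the two products compare? The reaction energy in electronic energy between the separate, relaxed molecules of the two sides at ωB97M-V/def2-TZVP//B3LYP-D3(BJ)/def2-SVP in the gas phase on the substituted carbon at substituted nitrogen path, -74.4 kcal/mol, and that on the substituted carbon at terminal nitrogen path, -73.6 kcal/mol, are about the same. One question is left for anyone wary of a single method: what do the two barriers look like at the level used for the geometries? The barrier in electronic energy above the separated molecules at B3LYP-D3(BJ)/def2-SVP in the gas phase on the substituted carbon at substituted nitrogen path, 7.2 kcal/mol, is lower than that on the substituted carbon at terminal nitrogen path, 11.5 kcal/mol.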